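Which bonds are made and lost in the step `CCO/[CH:1]=[CH:4]/[CH2:8][N:7]=[N+:3]=[N-:5]>>CCO[C@H:1]([CH:4]=[CH2:8])[N:5]=[N+:3]=[N-:7]`, and how does this step stand within its class? As drawn, from left to right, this step is a [3,3]-sigmatropic shift of an allylic azide (Winstein rearrangement). On the reactant side, C1 carries the ethoxy group and one hydrogen, and it is double-bonded to C4, which carries one hydrogen and C8. The ethoxy group and C8 are drawn trans across that double bond. C8 is a methylene carbon bonded to N7, the start of the azide chain N7, N3, N5, in which N3 has the formal positive charge and the outer atom N5 the formal negative charge. On the product side, C1 is a stereocentre carrying hydrogen, the ethoxy group, N5 and a vinyl group made of C4 and C8. N5-C1 is the new bond, and N7-C8 is lost. C1-C4 drops to a single bond, and C8-C4 rises to a double bond. N7 is now the outer azide atom, with the formal negative charge. All energies are electronic energies in the gas phase; a reaction energy is the difference between the reactant and the product, each at its lowest located minimum; both levels are run on one set of geometries, from B3LYP-D3(BJ)/def2-SVP. This step's reaction energy is 2.3 kcal/mol at B3LYP-D3(BJ)/def2-SVP and 1.8 kcal/mol at ωB97M-V/def2-TZVP; that is a shift of -0.5 kcal/mol. Within the class, over 108 counted steps, the shift has a median of -1.6 kcal/mol, eight of ten from -2.5 kcal/mol to -0.5 kcal/mol; this step, one of those counted, lies at the upper end of that span. On a further step of the class, take 1.6 kcal/mol off the value at B3LYP-D3(BJ)/def2-SVP, and the result estimates that step's reaction energy at ωB97M-V/def2-TZVP, allowing 1.1 kcal/mol, that span's farthest reach from its median; that margin is on the change of level alone. Applied to this step, the rule turns 2.3 kcal/mol into 0.7 kcal/mol (less 1.6 kcal/mol), where ωB97M-V/def2-TZVP gives 1.8 kcal/mol; the difference, 1.1 kcal/mol, is inside the margin.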